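The question is how high the barrier of the step `C[N+:1](=[CH2:4])[N-:7]C(=O)C(F)(F)F.CC(=O)[C:8](C)=[CH2:2]>>CC(=O)[C@@:8]1(C)[CH2:4][N:1](C)[N:7](C(=O)C(F)(F)F)[CH2:2]1` stands, how long the two forming bonds are at its transition state, and where on the path that transition state lies.

Seeing the structures, the forecaster thought that both new bonds should close in one transition state, though unevenly. As drawn, from left to right, this step is a 1,3-dipolar cycloaddition of an azomethine imine to an alkene. Partner A is `[CH2:4]=[N+:1](C)[N-:7]C(=O)C(F)(F)F`, which bears N1, C4 and N7, and partner B is `[CH2:2]=[C:8](C)C(C)=O`, which bears C2 and C8. In partner A the methylene carbon C4 stands at one end of the dipole, N1 with its positive formal charge stands in the middle, and N7 with its negative formal charge stands at the other end. N1 carries a methyl group, and N7 carries the trifluoroacetyl group. In partner B the carbon C8 bears a methyl group and an acetyl group, and C2 is the terminal methylene carbon of the double bond. C4-C8 and N7-C2 form. C4-N1 drops to a single bond, and C8-C2 drops to a single bond. The product is a five-membered ring with two adjacent nitrogen atoms.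

The forecaster reasoned that the acetyl group on C8 should make C2 the electrophilic end of the alkene. The forecaster argued that the trifluoroacetyl group should temper N7, which would leave C4 as the more reactive end of the dipole. That alone would favour C4-C8. The forecaster reasoned that C8 would become quaternary, and that this centre would push the C4-C8 contact out to a longer distance. On balance the two distances were expected to be fairly close, with C4-C8 somewhat longer and N7-C2 shorter. The forecaster thought that the terminal carbon C2 could approach the nitrogen more closely. The forecaster argued that the trifluoroacetyl group and the quaternary centre would raise the barrier somewhat. The forecaster judged the expected lengths to belong to a transition state neither very early nor very late, so it concluded that the position would be central.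

Energies are given in electronic energy at ωB97M-V/def2-TZVP//B3LYP-D3(BJ)/def2-SVP in the gas phase and a barrier is counted from the separated molecules, unless something else is named. The path runs in one stage. The height of the barrier comes next. The calculation yields an 8.4 kcal/mol barrier at ωB97M-V/def2-TZVP//B3LYP-D3(BJ)/def2-SVP in the gas phase, in electronic energy, above the separated molecules. The blind forecast of 15.0 kcal/mol for the barrier in electronic energy above the separated molecules at ωB97M-V/def2-TZVP//B3LYP-D3(BJ)/def2-SVP in the gas phase turned out 6.6 kcal/mol too high. For the step as a whole there is a reaction energy of -43.0 kcal/mol at ωB97M-V/def2-TZVP//B3LYP-D3(BJ)/def2-SVP in the gas phase, in electronic energy, between the separate, relaxed molecules of the two sides.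

Turning to the deformation of the two molecules, the electronic distortion energy of partner B at B3LYP-D3(BJ)/def2-SVP in the gas phase, 9.3 kcal/mol, is smaller than that of partner A, 12.3 kcal/mol. Set against this cost stands an electronic interaction energy of -20.5 kcal/mol between the two distorted partners at the transition state at B3LYP-D3(BJ)/def2-SVP in the gas phase. The frontier orbitals come next. The gap from the HOMO of partner A to the LUMO of partner B at B3LYP-D3(BJ)/def2-SVP, 5.2 eV, is larger than the gap from the HOMO of partner B to the LUMO of partner A at B3LYP-D3(BJ)/def2-SVP, 4.5 eV.

Now the geometry of the new carbon-carbon contact. The optimised structures have a C4-C8 distance of 1.57 Å at the product end of the path and a C4-C8 distance of 2.35 Å at the transition state. The forecast of 2.35 Å for C4-C8 turned out exactly right, which counts as a hit. The new nitrogen-carbon contact has an N7-C2 distance of 1.48 Å at the product end of the path and an N7-C2 distance of 2.09 Å at the transition state. The forecast of 2.15 Å for N7-C2 turned out 0.06 Å too long, which counts as a hit.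

By bond order is meant the Wiberg bond order in the IAO basis, by charge the IAO charge, at B3LYP-D3(BJ)/def2-SVP. On the flow of charge between the two molecules, partner A has given up 0.07 e of charge at the transition state, and partner B has taken up 0.07 e of charge at the transition state.

How far the bonds have come is the last matter. The bond order of N7-C2 at the transition state, 0.38, is larger than that of C4-C8, 0.27. C4-C8 has covered 27% of the way to its product bond order at the transition state, and N7-C2 has covered 37% of the way to its product bond order. On average the two forming bonds stand at 32% of their change in bond order. The transition state shows a C4-N1 bond order of 1.46 and a C8-C2 bond order of 1.44. The step has a synchronicity of 0.85 at the transition state. The blind forecast that the transition state would be central does not hold: the saddle point is early.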